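Which groups sit on or next to the reacting atoms of `CC1(C)[CH:4]=[CH:9][CH:7]=[CH:6]1.C[C:3](C)=[S:2]>>CC1(C)[C@@H:4]2[CH:9]=[CH:7][C@H:6]1[S:2][C:3]2(C)C`? Two methyl groups stand on C3 itself. Another two stand on the ring carbon between C4 and C6, next to both of those atoms, and C4 and C6 each carry one hydrogen. S2 carries no substituent.

As drawn, from left to right, this step is a hetero-Diels-Alder reaction of a diene with a thiocarbonyl compound.

What are the two molecules on the left? `CC1(C)[CH:4]=[CH:9][CH:7]=[CH:6]1` is the diene, a five-membered carbon ring in which the four unsaturated carbons run C4, C9, C7, C6, with double bonds at C4-C9 and C7-C6. `C[C:3](C)=[S:2]` is the thiocarbonyl compound, with its carbon-sulfur double bond at C3-S2.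

What stands on the right? `C[C:3]1(C)[S:2][C@@H:6]2[CH:7]=[CH:9][C@H:4]1C2(C)C` is one bicyclic molecule, with a six-membered ring that holds one sulfur atom and one carbon-carbon double bond. C4 and C6 are drawn there as stereocentres.

Which bonds are new? Two bonds form: C4-C3 joins carbon to carbon, and C6-S2 joins carbon to sulfur.

Which bonds are gone? Three double bonds are gone: C4-C9, C7-C6 and C3-S2 each drop to a single bond. C9-C7 rises to a double bond.

The class is one in which two molecules become one; a reaction energy here is the product side's energy less the reactant side's, taken between the separate, relaxed molecules of the two sides; a single level serves throughout, B3LYP-D3(BJ)/def2-SVP in the gas phase, for geometries and harmonic frequencies too; free energies are for ideal gases at 298.15 K, each species at 1 atm; the entropy term of a correction is minus that temperature times the change of entropy, so a loss of entropy gives it a plus sign. This step's reaction energy is -22.2 kcal/mol in electronic energy and -3.6 kcal/mol in free energy: a correction of +18.6 kcal/mol. Two molecules end as one, so free motion has turned into vibration: the entropy term alone comes to +15.7 kcal/mol; beside the entropy term stands +2.9 kcal/mol of zero-point energy and thermal enthalpy. Leaving the class aside and counting all 30,148 computed steps in which two molecules become one, none larger than 28 non-hydrogen atoms, the median of the corrections is +18.1 kcal/mol and four in five fall between +16.0 kcal/mol and +19.8 kcal/mol; without a class to go by, the rule by the count of molecules gives the estimate: the electronic reaction energy plus 18.1 kcal/mol, with a margin of 2.1 kcal/mol. The margin is too narrow for some kinds of joining, though, whose correction is only about 15 kcal/mol. Within the class, over 160 counted steps, the correction has its median at +17.9 kcal/mol; +16.9 kcal/mol to +18.9 kcal/mol holds four of five; the step told here stands inside that range. The reaction energy in free energy of a further step of this class is estimated as its electronic reaction energy plus 17.9 kcal/mol, the margin being 1.0 kcal/mol, that range's farthest reach from its median, which covers at least four in five of the counted steps; neither margin says how accurate a reaction energy is at this level: each measures the spread of the correction. The rule by the count of molecules, worked on this step, gives -4.1 kcal/mol where the calculation has -3.6 kcal/mol: 0.5 kcal/mol apart, inside that rule's margin of 2.1 kcal/mol. Worked with the class's median, -22.2 kcal/mol plus 17.9 kcal/mol comes to -4.3 kcal/mol, which lies 0.7 kcal/mol from the computed -3.6 kcal/mol, inside the class's margin of 1.0 kcal/mol; the nearer estimate is the one by the count of molecules.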